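Reaction as drawn, for my notes: `CC(=O)[C:5]#[N+:8][S-:7].C[C:6](C)=[CH:1]CC#N>>CC(=O)[C:5]1=[N:8][S:7][C:6](C)(C)[C@H:1]1CC#N`. Start with the groups: an acetyl group sits on C5, the carbon end of the nitrile sulfide, whose reacting chain runs C5, N8, S7, with a formal plus on N8 and a formal minus on S7. The other molecule is an alkene. Its double bond joins C6, which carries two methyl groups, to C1, which carries one hydrogen and a cyanomethyl group. Two bonds form and none breaks: C5 joins C1 in a new bond C5-C1, and S7 joins C6 in a new bond S7-C6. C1-C6 drops to a single bond, and C5-N8 goes from the triple bond of the drawing to a double bond. The product has a new five-membered ring of three carbons, one nitrogen and one sulfur. In the drawn product the formal charges are gone, C6 is a saturated carbon bearing S7 and its methyl pair, and C1 is a stereocentre with its configuration drawn.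

41 reactions that we have computed ourselves make up a card (the numbers of one class's reactions, counted together) of this reaction's class: each is, as drawn, a 1,3-dipolar cycloaddition of a nitrile sulfide to an alkene; these reactions all pair a nitrile sulfide with a trisubstituted alkene; their size: 13 to 18 non-hydrogen atoms in all. The level is ωB97M-V/def2-TZVP//B3LYP-D3(BJ)/def2-SVP in the gas phase, the energies are electronic, and a barrier counts from the separated molecules. 9.8 kcal/mol is the card's median barrier, and 6.9 kcal/mol to 12.0 kcal/mol holds eight of ten of its barriers. As an estimate for a member left out, the median of the others has a mean absolute error of 1.8 kcal/mol; for 49% of the members it lies within two kcal/mol. Without this reaction in the count the card's median, its estimate, is 9.8 kcal/mol. The calculation on this reaction itself puts the barrier at 5.5 kcal/mol. Among the card's barriers this one lies under the lower end of the span that holds eight of ten. Estimate and calculation lie 4.3 kcal/mol apart, the estimate too high; on the mean the card errs by 1.8 kcal/mol, so this miss is the larger. At the saddle point, for C5-C1 the card's middle eight tenths run from 2.19 Å to 2.26 Å, the card's estimate is 2.21 Å, the calculated length 2.19 Å; for S7-C6 the card's middle eight tenths run from 2.79 Å to 3.00 Å, the card's estimate is 2.87 Å, the calculated length 3.00 Å.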